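The methoxycarbonyl member is `COC(=O)[CH:2]=[N+:9]=[N-:5].C[C:6]#[C:7]Br>>COC(=O)[C@@H:2]1[N:9]=[N:5][C:7](Br)=[C:6]1C`, and the tert-butyl member is `CC(C)(C)[CH:2]=[N+:9]=[N-:5].C[C:6]#[C:7]Br>>CC(C)(C)[C@@H:2]1[N:9]=[N:5][C:7](Br)=[C:6]1C`. The two reactions shown share their class: either one, taken from left to right as drawn, is a 1,3-dipolar cycloaddition of a diazo compound to an alkyne. The single change from the methoxycarbonyl member to the tert-butyl member is the group on C2: a methoxycarbonyl group in the former, a tert-butyl group in the latter. The left-hand side of each reaction holds two molecules. One is the diazo compound, a chain of C2, N9 and N5 with a hydrogen and the varied group on C2, a positive formal charge on N9 and a negative one on N5. The other is an alkyne with a methyl group on C6 and a bromine atom on C7. The right-hand side holds one molecule, a ring of five atoms: C2, N9, N5, C7 and C6. Two bonds are new there, C2-C6 and N5-C7. No link between two atoms is gone entirely: C2-N9 drops to a single bond, and C6-C7, triple on the left-hand side, is a double bond on the right-hand side. The formal charges on N9 and N5 are gone. The varied group sits directly on C2, an atom whose bonds change: on the left-hand side this is the diazo carbon, and on the right-hand side the ring carbon that carries the new bond to C6. What is compared throughout is the reaction energy at B3LYP-D3(BJ)/def2-SVP in the gas phase; lower means more negative or less positive, and a lower member is named only where the two differ by more than 1.0 kcal/mol; reactants and products keep the structures optimised at B3LYP-D3(BJ)/def2-SVP, where their harmonic frequencies are computed as well; for both members the reaction energy is taken between the separate, relaxed molecules of the two sides, right-hand side less left-hand side; the conditions behind a free energy are an ideal gas at 1 atm for each molecule, and 298.15 K; two molecules end as one in both reactions: translation and rotation are given up for vibration, a loss of entropy that the free energy counts and the electronic energy does not. In electronic energy the methoxycarbonyl member shows a reaction energy of -48.8 kcal/mol, the tert-butyl member one of -59.6 kcal/mol; the difference comes to 10.8 kcal/mol, and the lower value belongs to the tert-butyl member. The methoxycarbonyl member's reaction energy in free energy amounts to -32.8 kcal/mol, the tert-butyl member's to -41.7 kcal/mol: the tert-butyl member is lower in reaction energy by 8.9 kcal/mol. The difference, the tert-butyl member's reaction energy less the methoxycarbonyl member's, is what a formal exchange would cost or give: the tert-butyl member's reaction forwards together with the methoxycarbonyl member's backwards. The shifts from electronic energy to free energy are +16.0 kcal/mol (the methoxycarbonyl member) and +17.9 kcal/mol (the tert-butyl member): the difference goes from -10.8 kcal/mol to -8.9 kcal/mol, a change of 1.9 kcal/mol. In this class, where 329 pairs of 315 reactions are counted, the median sizes are 17.5 kcal/mol for the shift of a reaction energy and 0.5 kcal/mol for the change of a difference; in eight pairs out of ten the change stays at 1.3 kcal/mol or less; for the 261 pairs that can be ranked in electronic energy, the ranking in free energy is the same in 231, reversed in none and too close to call in 30; that count includes this pair. For a pair of the class that was not counted, the difference in electronic energy is kept as the estimate in free energy, with 1.3 kcal/mol either way covering eight cases out of ten; the ranking is kept in 231 of 261 ranked pairs; the 0.5 kcal/mol of a difference compares with 17.5 kcal/mol for a reaction energy on its own: at least double; agreement between the two settings is counted; the accuracy of the harmonic treatment is a separate matter. Carried over unchanged, this pair's difference would be off by 1.9 kcal/mol, outside the 1.3 kcal/mol allowed; the ranking is the same both times: the tert-butyl member lies lower in electronic energy and in free energy.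

How often such an estimate holds was counted on some computed cases of the class; for further cases it may hold less often.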